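The structures as drawn, `C[C:6]1=[CH:7]C[CH:4]=[CH:1]1.c1coc(C[CH:3]=[O:2])n1>>C[C:6]1=[CH:1][C@H:4]2C[C@@H:7]1[O:2][C@@H:3]2Cc1ncco1`, carry a methyl group on C6, which is bonded to the reacting carbon C7, and a ring methylene that links C7 to the other reacting carbon, C4. C1, next to C4, bears hydrogen. Partner A is `C[C:6]1=[CH:7]C[CH:4]=[CH:1]1`, which bears C1, C4, C6 and C7, and partner B is `[O:2]=[CH:3]Cc1ncco1`, which bears O2 and C3. In partner B the aldehyde carbon C3 bears hydrogen and a methylene group, and that methylene leads to a five-membered ring, joined at the carbon between its oxygen and its nitrogen. As drawn, from left to right, this step is a hetero-Diels-Alder reaction of a diene with a heterodienophile.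

Two bonds form: C4-C3 and C7-O2. In the drawn product, C3-O2 drops to a single bond, C4-C1 and C6-C7 each drop to a single bond, and C1-C6 rises to a double bond. Do the two new bonds reach the saddle point equally developed? Which partner gives electrons on the way there?

The transition state is exo, and the reacting atoms form a ring of six atoms in it. The optimised structure has lengths of 1.95 Å for C4-C3 and 2.12 Å for C7-O2 at the transition state, and the calculation finds a single imaginary frequency of 526i cm-1. The path runs in one stage. Charges are IAO charges and bond orders are Wiberg bond orders in the IAO basis, at B3LYP-D3(BJ)/def2-SVP. On the first question, at the transition state, C4-C3 is further along than C7-O2. In terms of bond order, C4-C3 has made 55% of its change in bond order at the transition state, and C7-O2 has made 35% of its change in bond order. Taking the pair as a whole, the two forming bonds have made 45% of their change in bond order on average, and the saddle point is central. Within the aldehyde unit the structure retains C3-O2 with a bond order of 1.41 at the transition state.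

The direction of electron flow comes from the charges and orbitals: partner A has given up 0.28 e of charge at the transition state, and the gap from the HOMO of partner A to the LUMO of partner B at B3LYP-D3(BJ)/def2-SVP, 4.8 eV, is smaller than the gap from the HOMO of partner B to the LUMO of partner A at B3LYP-D3(BJ)/def2-SVP, 6.4 eV.

How high is the barrier? What follows is electronic energy at ωB97M-V/def2-TZVP on geometries from B3LYP-D3(BJ)/def2-SVP in the gas phase, with each barrier counted from the separated molecules, wherever nothing else is named. The calculation gives a 21.1 kcal/mol barrier above the separated molecules, in electronic energy at ωB97M-V/def2-TZVP//B3LYP-D3(BJ)/def2-SVP in the gas phase.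

What does it cost to bend each partner into shape? As computed, the electronic distortion energy of partner B at B3LYP-D3(BJ)/def2-SVP in the gas phase, 18.6 kcal/mol, is smaller than that of partner A, 24.0 kcal/mol. With the attraction between the bent partners included, the 24.0 kcal/mol of electronic energy to distort partner A, the 18.6 kcal/mol of electronic energy to distort partner B and the electronic interaction energy of -26.3 kcal/mol between them add up to the barrier of 16.3 kcal/mol in electronic energy above the separated molecules at B3LYP-D3(BJ)/def2-SVP in the gas phase.

Where does the step end? It closes with a -14.6 kcal/mol reaction energy between the separate, relaxed molecules of the two sides, in electronic energy at ωB97M-V/def2-TZVP//B3LYP-D3(BJ)/def2-SVP in the gas phase.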